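`C=[CH:7][N:8](N)[CH:6]=[C:4](N)N`

Groups on the reacting atoms, straight from the drawing: N8 carries an amino group and a vinyl group, C4 carries two amino groups, and C6 between them carries one hydrogen, in `C=[CH:7][N:8](N)[CH:6]=[C:4](N)N>>C=[CH:7][C:4](N)(N)/[CH:6]=[N:8]/N`. The bonds that change in this step: a carbon-carbon bond forms, a carbon-nitrogen bond breaks, a carbon-nitrogen single bond becomes a double bond and a carbon-carbon double bond becomes a single bond; the members of its class, steps that start from one molecule, drawn from two public data sets and recomputed here, share this pattern. The sorting looks at the changing bonds and at which of them share an atom, at nothing beyond in the molecule; the members hold up to 10 non-hydrogen atoms.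

The reactant is an open chain with N8 at its middle. N8 has three single bonds: to C7, to C6 and to the nitrogen of its amino group. C7 is the inner carbon of the vinyl group, bearing one hydrogen and a double bond to the unlabelled methylene end. The arm on the other side of N8 is a diaminovinyl group: C6 has a double bond to C4, and C4 has no hydrogen. Neither molecule has a ring as drawn.

C7 is the carbon that changes partner: N8-C7 breaks and C4-C7 forms. N8-C6 rises to a double bond and C4-C6 drops to a single bond. At the saddle point the reacting atoms C4, C6, N8 and C7 form a ring of four atoms. In the product the vinyl group stands on C4, which now bears it, two amino groups and C6 through four single bonds; N8 now has only its amino group and the double bond to C6.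

One level throughout, B3LYP-D3(BJ)/def2-SVP, geometries and harmonic frequencies included; 298.15 K, an ideal gas at 1 atm; in this class one molecule passes through the saddle point; each barrier is taken from the minimum at the reactant end of the path. To reach a free energy of activation the electronic barrier is corrected for zero-point energy, for thermal enthalpy and, through minus the temperature times its change, for entropy. For this step the calculation gives 66.8 kcal/mol in electronic energy and 65.3 kcal/mol in free energy: its correction is -1.5 kcal/mol. Counted over 194 of the class's steps, the correction has a median of -1.7 kcal/mol; the middle four fifths reach from -3.4 kcal/mol to -0.6 kcal/mol; the step told here lies inside that range. Taking 1.7 kcal/mol off the electronic barrier of each of these steps gave the one in free energy to within 1.7 kcal/mol in at least four cases in five: the margin to keep. Tried on this step: 66.8 kcal/mol with 1.7 kcal/mol taken off comes to 65.1 kcal/mol; the calculation gives 65.3 kcal/mol: 0.2 kcal/mol off, inside the margin.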